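What happens to the atoms in this step, and which bonds change?

Look at what sits on the reacting atoms in the reaction as drawn: `CC(C)[N+:8]([B-:5](Cl)(Cl)[CH2:7][CH:9]=[CH2:1])=[CH2:4]>>CC(C)[N:8]([B:5](Cl)Cl)[CH2:4][CH2:1][CH:9]=[CH2:7]`. On the left, B5 bears two chlorine atoms and the allyl carbon C7, and it carries a formal negative charge. Its neighbour N8 carries a formal positive charge and bears an isopropyl group and the methylene end C4, to which it is double-bonded.

The step drawn here, read from left to right, is a transfer of the allyl group from boron to the imine carbon within the adduct of an allylborane with an imine, over a ring of six, giving an aminoborane.

The allyl group is drawn as C7, a methylene joined to B5, then C9, which bears one hydrogen, then C1, a methylene end double-bonded to C9. The new bond C1-C4 forms and C7-B5 breaks. C9-C7 rises to a double bond, C1-C9 drops to a single bond, and N8-C4 drops to a single bond. At the saddle point the reacting atoms form a chair ring through C1, C9, C7, B5, N8 and C4. The product has no formal charges: N8 is bonded to B5, to the isopropyl group and to C4, and C4 is joined to C1, which leads through C9 to C7, now a methylene end.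

The structures are the gas-phase ones throughout, and a solvent model is laid on them in single-point calculations; one level serves throughout, B3LYP-D3(BJ)/def2-SVP, and the energies are electronic; every barrier is taken from the reactant at its lowest located minimum. For this step a barrier of 8.5 kcal/mol in the gas phase stands beside one of 9.4 kcal/mol in a conductor-like polarizable continuum model of toluene, a shift of +0.9 kcal/mol with the change of medium. Looking at all 81 counted steps of this class, the shift of the barrier has +1.2 kcal/mol as its median and +0.5 kcal/mol to +1.8 kcal/mol as the span of eight in ten; this step, itself counted, lies within that span. Turning to a further step of this class, its barrier in the gas phase plus 1.2 kcal/mol stands for the one in the conductor-like model of toluene, plus or minus 0.7 kcal/mol, the farthest that the span runs from its median; the margin speaks of the shift alone and leaves open whether the continuum model is right; with 0.7 kcal/mol of margin on 1.2 kcal/mol, eight cases of ten share the sign of the shift, while its size runs from +0.5 kcal/mol to +1.8 kcal/mol. For the step at hand, 8.5 kcal/mol plus 1.2 kcal/mol gives 9.7 kcal/mol; computed in the conductor-like model of toluene, the barrier is 9.4 kcal/mol; the gap, 0.3 kcal/mol, lies inside the margin; had nothing been added, 0.9 kcal/mol would lie between the two.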